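Let us begin with what the forecaster could see, and what it could not. It had the drawn structures, the list of bonds that change, and the question. It had no number from any calculation. You are in the same position for a moment, so look at the molecule with me: `O=[C:5]1[O:3][CH:7](O)[CH2:6]1`.

What is there to read off? A ring of four atoms: C5, O3, C7 and C6. C5 carries an exocyclic carbonyl oxygen, and C7 carries a hydroxyl group. The products are `O[CH:7]=[O:3]` and `O=[C:5]=[CH2:6]`. Two ring bonds have to go: C7-C6 breaks, and C5-O3 breaks. The other two ring bonds stay, and each ends up in one of the fragments: C7-O3 rises to a double bond, and C6-C5 rises to a double bond. No new link between atoms is made. The whole ring opens into two molecules.

Now the forecast. The forecaster reasoned that stretching the carbon-carbon bond would build positive character on C7. It thought that a lone pair of the hydroxyl group could stabilise this positive character. The negative character left on C6 was expected to spread over C5 and the exocyclic oxygen. The forecaster judged that opening the ester carbon-oxygen bond would leave charges with poorer support. From this it expected the carbon-carbon bond to be strongly elongated at the saddle point, and it expected the carbon-oxygen bond to be stretched by a smaller amount. On the energy, the forecaster argued that giving up two ring bonds in a single step should be costly, and that the hydroxyl group should bring the cost down somewhat. With the new pi bonds pictured as partly developed, it guessed a central transition state.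

What does the calculation give for the geometry? The starting ring has a C7-C6 distance of 1.54 Å at the reactant end of the path and a C5-O3 distance of 1.37 Å. At the saddle point the calculation finds lengths of 2.23 Å for C7-C6 and 1.67 Å for C5-O3 at the transition state. As for the course of the path, the path runs in one stage.

How do the bonds themselves look there? A word on definitions: the charges are IAO charges and the bond orders are of Wiberg's kind, in the IAO basis, at B3LYP-D3(BJ)/def2-SVP. By that count, the bond order of C7-C6 at the transition state, 0.36, is smaller than that of C5-O3, 0.55. In terms of the distance travelled, C7-C6 has covered 63% of the way to its product bond order at the transition state, and C5-O3 has covered 48% of the way to its product bond order. The two bonds that stay show a bond order of 1.34 for C6-C5 and a bond order of 1.28 for C7-O3. You can follow the charges too: the calculation gives C7 with a charge of 0.28 e at the reactant end of the path and C6 with a charge of -0.36 e. At the top of the path it gives C7 with a charge of 0.38 e at the transition state and C6 with a charge of -0.49 e.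

How high is the climb? Here is the convention: barriers are counted from the minimum at the reactant end of the path; unless something else is named they are given in electronic energy, in the gas phase, at ωB97M-V/def2-TZVP//B3LYP-D3(BJ)/def2-SVP. The calculation gives a barrier of 44.8 kcal/mol in electronic energy above the minimum at the reactant end of the path at ωB97M-V/def2-TZVP//B3LYP-D3(BJ)/def2-SVP in the gas phase. For the step from end to end it gives a reaction energy of 10.5 kcal/mol in electronic energy between the minima at the two ends of the path at ωB97M-V/def2-TZVP//B3LYP-D3(BJ)/def2-SVP in the gas phase.

Now go through the guesses with me, one at a time. On the carbon-carbon distance: the blind forecast of 2.10 Å for C7-C6 at the transition state came out 0.13 Å too short, which counts as a hit. On the carbon-oxygen distance: the forecast of 1.80 Å for C5-O3 came out 0.13 Å too long, which counts as a hit. On the place of the saddle point along the path: the blind forecast that the transition state would be central holds: the transition state is central. On the energy: the blind forecast of 38.0 kcal/mol for the barrier in electronic energy above the minimum at the reactant end of the path at ωB97M-V/def2-TZVP//B3LYP-D3(BJ)/def2-SVP in the gas phase came out 6.8 kcal/mol too low.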